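Notes to self on one azide and four alkenes. Start from the drawing, with the cyclobutyl member as the model: `C[N:1]=[N+:4]=[N-:3].C[C:9](C)=[CH:5]C1CCC1>>C[N:1]1[N:4]=[N:3][C@H:5](C2CCC2)[C:9]1(C)C`. The azide `C[N:1]=[N+:4]=[N-:3]` carries a methyl group on N1, and its three nitrogens run N1, N4, N3 in a chain. The alkene `C[C:9](C)=[CH:5]C1CCC1` has its double bond between C9 and C5. C9 carries two methyl groups and no hydrogen. C5 carries one hydrogen and the cyclobutyl group.

Now what the drawing asks for. N1-C9 forms and N3-C5 forms, in the same step. C9-C5 drops to a single bond, and N1-N4 drops to a single bond too. In the drawn product N4 and N3 are joined by a double bond, and N1, N4, N3, C5 and C9 make up a ring of five atoms. The methyl group stays on N1 and the two methyl groups stay on C9. The same five atoms form the ring at the transition state, in all four members.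

The azide is the same throughout, and so is C9 with its two methyl groups. Only the group on C5 changes, and it sits directly on one of the two reacting carbons, the one that ends up bonded to N3. Beside the cyclobutyl alkene come the isopropoxy alkene `CC(C)=COC(C)C`, the 1,3-dioxolan-2-yl alkene `CC(C)=CC1OCCO1` and the ethoxycarbonyl alkene `CCOC(=O)C=C(C)C`.

Sort them by the atom that touches C5. In the isopropoxy member that atom is an oxygen, and the rest of the group stands behind it. The other three put a carbon on C5. In the cyclobutyl member this carbon belongs to a ring of four carbons and bears no oxygen. In the 1,3-dioxolan-2-yl member it belongs to a ring of five atoms and bears the two ring oxygens. In the ethoxycarbonyl member it is a carbonyl carbon, bearing the carbonyl oxygen and the ethoxy oxygen. So, as drawn, there are three kinds: oxygen directly on C5, a carbon with two oxygens on C5 (two members), and a carbon with no oxygen on C5. The ethoxycarbonyl alkene is also the one with a second double bond, carbon to oxygen, whose carbon sits on C5.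

Open questions for this set. How high is the barrier in each member? Does the reaction energy go along with it? How far have N1-C9 and N3-C5 come at the transition state? Which charges on the reacting atoms change along with the barrier?

Energies next. For these notes, the setting, unless another is named: electronic energy, ωB97M-V/def2-TZVP//B3LYP-D3(BJ)/def2-SVP, the gas phase, with a barrier measured from the separated molecules. Across the four alkenes the calculation lines the members up in rising order of the barrier in electronic energy above the separated molecules at ωB97M-V/def2-TZVP//B3LYP-D3(BJ)/def2-SVP in the gas phase: the 1,3-dioxolan-2-yl member, 18.1 kcal/mol, and the ethoxycarbonyl member, 18.3 kcal/mol, about the same; the cyclobutyl member, 20.4 kcal/mol; the isopropoxy member, 22.4 kcal/mol. All four sit inside a range of 4.3 kcal/mol between the lowest and the highest value of the barrier in electronic energy above the separated molecules at ωB97M-V/def2-TZVP//B3LYP-D3(BJ)/def2-SVP in the gas phase in the series.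

Now the energy of the whole change, from the separate azide and alkene to the ring. The ring products come out in rising order of the reaction energy in electronic energy between the separate, relaxed molecules of the two sides at ωB97M-V/def2-TZVP//B3LYP-D3(BJ)/def2-SVP in the gas phase: the 1,3-dioxolan-2-yl member, -34.4 kcal/mol, and the cyclobutyl member, -33.5 kcal/mol, about the same; the isopropoxy member, -32.2 kcal/mol; the ethoxycarbonyl member, -27.1 kcal/mol. Does the reaction energy go along with the barrier here?

Among the four members, in two of the four pairs that differ in both, the lower barrier in electronic energy above the separated molecules at ωB97M-V/def2-TZVP//B3LYP-D3(BJ)/def2-SVP in the gas phase goes with the lower reaction energy between the separate, relaxed molecules of the two sides, in the other two with the higher: the two do not go one way together; in one further pair the barrier differs though the reaction energy does not.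

Now the lengths of the two new bonds at the transition state. For N3-C5, which joins the carbon with the varied group to the azide, the optimised structures have in rising order of the length of N3-C5 at the transition state: the cyclobutyl member, 2.14 Å, and the isopropoxy member, 2.15 Å, and the 1,3-dioxolan-2-yl member, 2.16 Å, about the same; the ethoxycarbonyl member, 2.20 Å. The other new bond joins the nitrogen with the methyl group to the carbon with two methyl groups, and for it the calculation lines up the members in rising order of the length of N1-C9 at the transition state: the ethoxycarbonyl member, 2.08 Å; the 1,3-dioxolan-2-yl member, 2.19 Å, and the isopropoxy member, 2.19 Å, and the cyclobutyl member, 2.21 Å, about the same.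

How much of the change in bond order has each new bond made at that point? For the rest of these notes, charges are IAO charges and bond orders are Wiberg bond orders in the IAO basis, at B3LYP-D3(BJ)/def2-SVP. N1-C9 comes out in rising order of the share of its change in bond order that N1-C9 has made at the transition state: the cyclobutyl member, 30%, and the 1,3-dioxolan-2-yl member, 31%, and the isopropoxy member, 31%, about the same; the ethoxycarbonyl member, 38%. For the other bond, N3-C5 has covered 37% of the way to its product bond order at the transition state of the cyclobutyl member, and N3-C5 has covered 36% of the way to its product bond order at the transition state of the isopropoxy member. Likewise, N3-C5 has covered 35% of the way to its product bond order at the transition state of the 1,3-dioxolan-2-yl member, and N3-C5 has covered 34% of the way to its product bond order at the transition state of the ethoxycarbonyl member. The ethoxycarbonyl member gets a line of its own: N1-C9 and N3-C5 are about equally far along at the transition state of the ethoxycarbonyl member. And where on the path do these saddle points sit? The transition state is early in all four members.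

Then the charges at the transition state, one atom at a time, each across the members. At N1, the azide end with the methyl group, the calculation has in rising order of the charge on N1 at the transition state: the 1,3-dioxolan-2-yl member, -0.22 e, and the cyclobutyl member, -0.22 e, and the isopropoxy member, -0.22 e, about the same; the ethoxycarbonyl member, -0.19 e. C9, the carbon that bonds to N1, comes with C9 with a charge of 0.11 e at the transition state of the ethoxycarbonyl member and C9 with a charge of 0.09 e at the transition state of the 1,3-dioxolan-2-yl member. Beside these stand C9 with a charge of 0.07 e at the transition state of the cyclobutyl member and C9 with a charge of 0.04 e at the transition state of the isopropoxy member.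

On C5, the carbon with the varied group, the optimised structures have in rising order of the charge on C5 at the transition state: the ethoxycarbonyl member, -0.23 e; the 1,3-dioxolan-2-yl member, -0.18 e; the cyclobutyl member, -0.15 e; the isopropoxy member, 0.05 e. Does the charge on C5 at the transition state go along with the barrier?

Among the four members, in every pair that differs in both, the lower barrier in electronic energy above the separated molecules at ωB97M-V/def2-TZVP//B3LYP-D3(BJ)/def2-SVP in the gas phase goes with the more negative charge on C5 at the transition state.

Now N3, the nitrogen that ends up on C5. The calculation places there N3 with a charge of -0.15 e at the transition state of the ethoxycarbonyl member and N3 with a charge of -0.17 e at the transition state of the 1,3-dioxolan-2-yl member. Beside these stand N3 with a charge of -0.19 e at the transition state of the cyclobutyl member and N3 with a charge of -0.22 e at the transition state of the isopropoxy member. Does the charge on N3 at the transition state go along with the barrier?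

Among the four members, in every pair that differs in both, the lower barrier in electronic energy above the separated molecules at ωB97M-V/def2-TZVP//B3LYP-D3(BJ)/def2-SVP in the gas phase goes with the less negative charge on N3 at the transition state; in one further pair the barrier differs though that charge does not.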